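The question is how high the barrier of this step stands and how far its number differs from one level of theory to another.

In `O=S(=O)(c1ccccc1)[CH:1]=[N+:2]=[N-:5].FC(F)[C:9]#[CH:4]>>O=S(=O)(c1ccccc1)[C@H:1]1[N:2]=[N:5][C:9](C(F)F)=[CH:4]1`, the phenylsulfonyl group and one hydrogen sit on C1, the carbon end of the diazo group. The difluoromethyl group sits on C9, one end of the triple bond, and C4 at the other end bears one hydrogen. Reading across the arrow, C1-C4 and N5-C9 are the two bonds that form. C1-N2 drops to a single bond, and C4-C9, a triple bond in the alkyne, is a double bond in the product.

As drawn, from left to right, this step is a 1,3-dipolar cycloaddition of a diazo compound to an alkyne.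

At the transition state the reacting atoms form a ring of five atoms. The saddle point and the minima on both sides were optimised at B3LYP-D3(BJ)/def2-SVP, and every other level here is a single point on those geometries. The level is B3LYP-D3(BJ)/def2-SVP in the gas phase and the energies are given in electronic energy, unless something else is named; a barrier is counted from the separated molecules.

Three things are open. How high is the barrier at each level? What does each move away from the geometry's own level do to that barrier? What reaction energy comes with each level?

The shifts come before the barriers. The first level to take keeps the basis set of the geometry's level and changes the functional. The calculation finds that in electronic energy in the gas phase, the change from B3LYP-D3(BJ)/def2-SVP to PBE0-D3(BJ)/def2-SVP//B3LYP-D3(BJ)/def2-SVP moves the barrier, counted from the separated molecules, by 0.2 kcal/mol, which counts as about the same.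

Next come two levels that share one functional and differ in basis set. In the calculation, in electronic energy in the gas phase, the change from B3LYP-D3(BJ)/def2-SVP to M06-2X/6-311+G(d,p)//B3LYP-D3(BJ)/def2-SVP raises the barrier, counted from the separated molecules, by 4.1 kcal/mol. As computed, in electronic energy in the gas phase, the change from B3LYP-D3(BJ)/def2-SVP to M06-2X/def2-TZVP//B3LYP-D3(BJ)/def2-SVP raises the barrier, counted from the separated molecules, by 8.1 kcal/mol.

One further functional remains. Its single point shows that in electronic energy in the gas phase, the change from B3LYP-D3(BJ)/def2-SVP to ωB97X-D/6-311+G(d,p)//B3LYP-D3(BJ)/def2-SVP raises the barrier, counted from the separated molecules, by 5.0 kcal/mol.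

Now the barriers themselves, in the same order, starting from the geometry's own level. The step has a 7.9 kcal/mol barrier in electronic energy above the separated molecules at B3LYP-D3(BJ)/def2-SVP in the gas phase. The first single point gives an 8.1 kcal/mol barrier in electronic energy above the separated molecules at PBE0-D3(BJ)/def2-SVP//B3LYP-D3(BJ)/def2-SVP in the gas phase. The second gives a 12.1 kcal/mol barrier in electronic energy above the separated molecules at M06-2X/6-311+G(d,p)//B3LYP-D3(BJ)/def2-SVP in the gas phase. The third gives a 16.1 kcal/mol barrier in electronic energy above the separated molecules at M06-2X/def2-TZVP//B3LYP-D3(BJ)/def2-SVP in the gas phase. The fourth gives a 12.9 kcal/mol barrier in electronic energy above the separated molecules at ωB97X-D/6-311+G(d,p)//B3LYP-D3(BJ)/def2-SVP in the gas phase.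

The reaction energies remain, again in that order. Product and reactants differ by a reaction energy of -60.8 kcal/mol in electronic energy between the separate, relaxed molecules of the two sides at B3LYP-D3(BJ)/def2-SVP in the gas phase. The first single point gives a reaction energy of -68.6 kcal/mol in electronic energy between the separate, relaxed molecules of the two sides at PBE0-D3(BJ)/def2-SVP//B3LYP-D3(BJ)/def2-SVP in the gas phase. The second gives a reaction energy of -58.7 kcal/mol in electronic energy between the separate, relaxed molecules of the two sides at M06-2X/6-311+G(d,p)//B3LYP-D3(BJ)/def2-SVP in the gas phase. The third gives a reaction energy of -53.9 kcal/mol in electronic energy between the separate, relaxed molecules of the two sides at M06-2X/def2-TZVP//B3LYP-D3(BJ)/def2-SVP in the gas phase. The fourth gives a reaction energy of -61.2 kcal/mol in electronic energy between the separate, relaxed molecules of the two sides at ωB97X-D/6-311+G(d,p)//B3LYP-D3(BJ)/def2-SVP in the gas phase.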